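Notes to self, bonds to make and break, read off `N#CC[C:3](CC#N)=[S+:5][O-:6].N#C[C:9]#[C:7]C#N>>N#CC[C:3]1(CC#N)[S:5][O:6][C:7](C#N)=[C:9]1C#N`. As drawn, from left to right, this step is a 1,3-dipolar cycloaddition of a sulfine (a thiocarbonyl oxide) to an alkyne. C3-C9 forms and O6-C7 forms: those are the two new bonds, and no bond in the drawing breaks. C3-S5 drops to a single bond. C9-C7 drops from a triple to a double bond. S5-O6 is a single line in both drawings.

Now the partners. The sulfine is a three-atom chain with S5 in the middle: C3 doubly bonded to S5, and S5 singly bonded to O6. S5 carries the formal plus charge and O6 the formal minus charge. C3, the carbon end of the chain, bears two cyanomethyl groups, each a methylene with a cyano group on it, and it has no hydrogen. The alkyne has C7 and C9 as its triple-bonded carbons, and each of them carries one cyano group. It is symmetric as drawn, and the labels record which end meets which atom: C9 goes to C3, C7 goes to O6. The two methylenes and all four cyano groups are bystanders in the drawing, with none of their bonds on the list of changes.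

New in the product is a five-membered ring of C3, S5, O6, C7 and C9, and the formal charges are gone. C3 now bears S5, C9 and both cyanomethyl groups, while C7 bears O6 and its cyano group, and the C9-C7 double bond lies in the ring. Barriers from the separated molecules, in electronic energy, in the gas phase, on geometries optimised at B3LYP-D3(BJ)/def2-SVP. From M06-2X/def2-TZVP to ωB97M-V/def2-TZVP this step's barrier goes from 21.5 kcal/mol to 20.7 kcal/mol: by -0.8 kcal/mol. For that change the class's median is -0.5 kcal/mol over 511 steps computed alike; eight of ten lie between -1.1 kcal/mol and +0.2 kcal/mol; this step lies inside that span. The class's median move, -0.5 kcal/mol, is small: what counts on a next step of this class computed alike is the allowance: the barrier at M06-2X/def2-TZVP with the median added came within 0.7 kcal/mol of the barrier at ωB97M-V/def2-TZVP in eight of ten or more of these steps. On this step itself 21.5 kcal/mol with the median added gives 21.0 kcal/mol, 0.3 kcal/mol from the 20.7 kcal/mol at ωB97M-V/def2-TZVP: within that allowance.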